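`CC(=O)N(C)[C:3]1=[C:5](C)[N:9](C)[C:4](=[O:2])[C:1]1=[O:10]`

Which bonds change in the step below, between which atoms, and how high is its barrier in two kinds of calculation?

On the ring of the reactant a methyl group sits on N9, a methyl group on C5, and on C3 an amide nitrogen that carries a methyl and an acetyl group: `CC(=O)N(C)[C:3]1=[C:5](C)[N:9](C)[C:4](=[O:2])[C:1]1=[O:10]>>CC(=O)N(C)[C:3](/[C:5](C)=[N:9]/C)=[C:1]=[O:10].[C-:4]#[O+:2]`. The step drawn here, read from left to right, is a loss of carbon monoxide from a pyrrole-2,3-dione to an imidoylketene.

The reactant `CC(=O)N(C)[C:3]1=[C:5](C)[N:9](C)[C:4](=[O:2])[C:1]1=[O:10]` is a five-membered ring of C3, C5, N9, C4 and C1. C3 and C5 are joined by the double bond of the ring. C1 and C4 are neighbouring carbonyl carbons: C1 bears O10 as a ketone, and C4 bears O2 and is bound to N9, an amide carbonyl inside the ring. The acetyl group and the three methyl groups keep all their bonds.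

Two bonds break, and none forms between atoms that were unbound. N9-C4 breaks and C4-C1 breaks; these are the two ring bonds that hold C4. C4 and O2 leave the ring as one unit, the carbon monoxide `[C-:4]#[O+:2]`, in which C4-O2 rises to a triple bond. The four ring atoms that remain make an open chain running N9, C5, C3, C1. In this chain N9-C5 rises to a double bond, C3-C5 drops to a single bond, and C1-C3 rises to a double bond. C1-O10 is drawn as a double bond on both sides. The product `C/[N:9]=[C:5](\C)[C:3](=[C:1]=[O:10])N(C)C(C)=O` thus holds two new units: a ketene at C3, C1 and O10, with the amide nitrogen and C5 on C3, and an imine at C5 and N9, with a methyl group on each of these two atoms.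

Electronic energies in the gas phase, barriers from the reactant at its lowest located minimum; both levels on geometries from B3LYP-D3(BJ)/def2-SVP. -0.8 kcal/mol: by so much this step's barrier moves from B3LYP/def2-SVP, 50.0 kcal/mol, to B3LYP-D3(BJ)/def2-SVP, 49.2 kcal/mol. The 125 steps of its class computed alike show -0.6 kcal/mol in the median for that change, eight of ten between -1.1 kcal/mol and -0.2 kcal/mol: this step lies inside that span. The barrier at B3LYP/def2-SVP with the class's median added came within 0.5 kcal/mol of the barrier at B3LYP-D3(BJ)/def2-SVP in eight of ten or more of these steps: allow for as much on a next step of the class. For this step too the sum came within the allowance: 49.4 kcal/mol, 0.2 kcal/mol from its barrier at B3LYP-D3(BJ)/def2-SVP; taken as it is, the barrier at B3LYP/def2-SVP misses that at B3LYP-D3(BJ)/def2-SVP by 0.8 kcal/mol; this step is one of the 125 steps counted.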